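The forecaster thought first of a hydrogen shift coupled to the closure of a three-membered ring. The reactant `C[CH:4](O)/[CH:7]=[CH:9]\N` is an open chain. The product `C[C:4]1(O)[CH:9](N)[CH2:7]1` holds a ring. In the drawn reactant, C4 carries a methyl group, a hydroxyl group and H4, and it is joined to C7. C7 is doubly bonded to C9, which bears the amino group. In the step the bond C4-H4 breaks, the bond C7-H4 forms and the bond C4-C9 forms, so a ring of three carbon atoms closes. The forecaster judged that such a process would be costly, and it reasoned that the hydrogen would have to bridge two carbons while the ring is built.

The forecaster argued that the substituents should ease the step. It pictured the amino group pushing electron density toward C7, and it thought that C9 would become the electrophilic end of the double bond. H4 was expected to travel toward C7 as a proton-like species, and the density left on C4 was expected to go to C9. The hydroxyl and methyl groups were thought to steady the carbon from which the hydrogen departs. The forecaster concluded that the barrier would be reduced by these effects, but it expected the cost of the ring and of the bridged hydrogen to remain.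

For the geometry, the forecaster pictured H4 roughly midway between C4 and C7 at the saddle point. It expected C4-C9 still to be long there, because it thought that the ring would close only as the hydrogen completes its transfer. The transition state should, to the forecaster, be central.

The reacting atoms C4, H4, C7 and C9 form a ring of four atoms at the transition state. The optimised saddle point has a single imaginary frequency of 391i cm-1, and in that mode C7-H4 makes up 86% of the stretching of the three forming and breaking bonds in the imaginary mode. For the migrating hydrogen, the calculation finds C7-H4 measuring 1.67 Å at the transition state. The forecast of 1.45 Å for C7-H4 is 0.22 Å shorter than the calculated value. The bond it is leaving appears with C4-H4 measuring 1.15 Å, set against C4-H4 measuring 1.11 Å at the reactant end of the path. The ring-closing contact comes next, with C4-C9 measuring 1.61 Å at the transition state. On this distance, the forecast of 2.10 Å for C4-C9 is 0.49 Å longer than the calculated value.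

A word on definitions is needed here: the charges are IAO charges and the bond orders are of Wiberg's kind, in the IAO basis, at B3LYP-D3(BJ)/def2-SVP. By that count, C4-C9 has covered 87% of the way to its product bond order at the transition state, while C7-H4 has covered 18% of the way to its product bond order. For the bond to be given up, C4-H4 has covered 20% of the way to its product bond order. The guess that the ring would close only as the hydrogen completes its transfer does not hold: ring closure runs ahead of the hydrogen shift. Over the set, the three forming and breaking bonds have made 41% of their change in bond order on average. As to where the saddle point lies, the blind forecast that the transition state would be central holds: the saddle point is central.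

There remains the energy, and its convention is this: what follows is electronic energy at ωB97M-V/def2-TZVP on geometries from B3LYP-D3(BJ)/def2-SVP in the gas phase wherever nothing else is named, with each barrier counted from the minimum at the reactant end of the path. The product lies at a reaction energy of 8.2 kcal/mol in electronic energy between the minima at the two ends of the path at ωB97M-V/def2-TZVP//B3LYP-D3(BJ)/def2-SVP in the gas phase. The climb to the saddle point comes out as a 76.6 kcal/mol barrier in electronic energy above the minimum at the reactant end of the path at ωB97M-V/def2-TZVP//B3LYP-D3(BJ)/def2-SVP in the gas phase. Against that figure, the blind forecast of 65.0 kcal/mol for the barrier in electronic energy above the minimum at the reactant end of the path at ωB97M-V/def2-TZVP//B3LYP-D3(BJ)/def2-SVP in the gas phase lies 11.6 kcal/mol under the calculated value.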